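The ring of five reacting atoms belongs to the step `[N-:8]=[N+:6]=[O:9].Clc1ccccc1C[C:4]#[CH:3]>>Clc1ccccc1C[c:4]1[o:9][n:6][n:8][cH:3]1`. As drawn, from left to right, this step is a 1,3-dipolar cycloaddition of nitrous oxide to an alkyne. O9, N6 and N8 come from nitrous oxide, a chain of three atoms drawn with two double bonds, with a positive formal charge on the central N6 and a negative one on the end atom N8, while O9 carries none. C4 and C3 come from the alkyne, whose triple bond stands at the end of the carbon chain: C3 bears a hydrogen, and C4 bears a methylene group that links it to a benzene ring with a chlorine atom on the carbon next to the point of attachment. The product is one molecule, an oxadiazole whose five-membered ring holds one oxygen, two nitrogen and two carbon atoms. Two new bonds stand on the product side: O9-C4 forms, joining the oxygen end of nitrous oxide to the substituted alkyne carbon, and N8-C3 forms, joining the nitrogen end to the carbon that bears the hydrogen. No bond is lost outright in the drawing: O9-N6 drops to a single bond, and C4-C3, a triple bond on the reactant side, is a double bond of the ring on the product side. The product carries no formal charge. For both reaction energies the reactant side's energy is taken off the product side's: a difference between the separate, relaxed molecules of the two sides; energies, geometries and harmonic frequencies alike come from B3LYP-D3(BJ)/def2-SVP, gas phase; in this class two molecules become one; each species counts as an ideal gas at 1 atm, 298.15 K. This step's reaction energy: -46.4 kcal/mol in electronic energy, -31.9 kcal/mol in free energy; the correction is +14.5 kcal/mol. Two molecules end as one, so free motion has turned into vibration: the entropy term alone comes to +12.1 kcal/mol; the remaining +2.4 kcal/mol of the correction comes from zero-point energy and thermal enthalpy. Over 22,021 computed steps of every class in which two molecules become one (up to 28 non-hydrogen atoms), the middle one of the corrections is +18.1 kcal/mol; four in five stay between +16.1 kcal/mol and +19.7 kcal/mol; where no class is known, add 18.1 kcal/mol to the electronic reaction energy and keep a margin of 2.0 kcal/mol. That count is mostly of cycloadditions, though, and a whole class of any kind can lie outside its margin, often at about 15 kcal/mol. For the 56 steps counted in this class alone the correction has a median of +15.6 kcal/mol and spans +14.5 kcal/mol to +16.6 kcal/mol in four cases of five; this step's own correction lies at the lower end of that range. For a further step of the class: add 15.6 kcal/mol to its electronic reaction energy to obtain the one in free energy; margin 1.1 kcal/mol, as far as that range reaches from the median; both margins are on the correction between the two kinds of energy, neither on the level's own error. On this step the coarser rule gives -28.3 kcal/mol against -31.9 kcal/mol computed: 3.6 kcal/mol apart, outside the coarser rule's margin of 2.0 kcal/mol. The class's rule yields -46.4 kcal/mol plus 15.6 kcal/mol, that is -30.8 kcal/mol, and leaves 1.1 kcal/mol to the computed -31.9 kcal/mol: inside the class's margin of 1.1 kcal/mol; on this step the class's rule is the closer of the two.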